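Begin with the reactant end of the path, where the ring is whole: `O=[C:7]1[CH2:8][C@@:3](c2ccc([N+](=O)[O-])cc2)(C(F)(F)F)[O:5]1`. Every bond of the ring is still in place. A synthetic chemist looks at this drawing and sees a ring of four atoms, three carbons and one oxygen, with one of the carbons a carbonyl carbon. The labels make the ring easy to walk around: C3 is bound to O5, O5 to C7, C7 to C8, and C8 back to C3. C3 is the quaternary centre: besides its two ring bonds it carries the trifluoromethyl group and a para-nitrophenyl group. C7 carries the carbonyl oxygen, and C8 is a methylene.

Now the whole change, with the reacting atoms labelled: `O=[N+]([O-])c1ccc([C@@:3]2(C(F)(F)F)[CH2:8][C:7](=O)[O:5]2)cc1>>O=[C:7]=[CH2:8].O=[N+]([O-])c1ccc([C:3](C(F)(F)F)=[O:5])cc1`. On the right-hand side stand two separate molecules, so the ring has to come apart at two places. The bonds that must break are C8-C3 and O5-C7. That leaves C8 and C7 joined in `[CH2:8]=[C:7]=O`, and C3 and O5 joined in `[O:5]=[C:3](c1ccc([N+](=O)[O-])cc1)C(F)(F)F`, which keeps the trifluoromethyl group and the aryl ring on C3. In the drawing, C8-C7 rises to a double bond, and C3-O5 rises to a double bond. As drawn, from left to right, this step is a [2+2] cycloreversion of a beta-lactone to a ketene and a carbonyl compound.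

For anyone who makes this ring, the open matters are how high the barrier is and where the transition state lies. Here, by bond order is meant the Wiberg bond order in the IAO basis, by charge the IAO charge. What follows is electronic energy at B3LYP-D3(BJ)/def2-SVP in the gas phase wherever nothing else is named, with each barrier counted from the minimum at the reactant end of the path. The path has a single stage. The two bonds to watch along it are C8-C3 and O5-C7. 2% into the stretch of the path in which the bonds change, the electronic energy at B3LYP-D3(BJ)/def2-SVP in the gas phase stands at 15.6 kcal/mol above the minimum at the reactant end of the path; C8-C3 is 1.58 Å long (bond order 0.94), O5-C7 is 1.42 Å long (0.94).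

How high is the barrier to breaking C8-C3 and O5-C7? The step carries a barrier in electronic energy above the minimum at the reactant end of the path at B3LYP-D3(BJ)/def2-SVP in the gas phase that comes to 53.1 kcal/mol. Beside it stands a barrier in electronic energy above the minimum at the reactant end of the path at ωB97M-V/def2-TZVP//B3LYP-D3(BJ)/def2-SVP in the gas phase that comes to 57.5 kcal/mol.

Where does the transition state lie? The transition state lies at 59% of the stretch of the path in which the bonds change, and judged by how far the bond changes have come, the transition state is late.

How long are C8-C3 and O5-C7 at that point? 59% into the stretch of the path in which the bonds change, the electronic energy at B3LYP-D3(BJ)/def2-SVP in the gas phase stands at 53.1 kcal/mol above the minimum at the reactant end of the path; C8-C3 is 2.12 Å long (bond order 0.40), O5-C7 is 1.92 Å long (0.33). At 59% of that stretch the path is not yet at its end: the energy there lies 27.3 kcal/mol above the minimum at the product end of the path. The step carries a reaction energy of 25.8 kcal/mol in electronic energy between the minima at the two ends of the path at B3LYP-D3(BJ)/def2-SVP in the gas phase.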